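Take the reaction as drawn and read off which groups sit on the reacting atoms: `CC(=O)O[C@H:9]([CH2:1][CH:4]=[CH2:8])[CH:6]=[CH2:2]>>CC(=O)O/[CH:9]=[CH:6]/[CH2:2][CH2:8][CH:4]=[CH2:1]`. As drawn, from left to right, this step is a Cope rearrangement.

What do you see at C9? This carbon bears one hydrogen and an acetate group, joined through its oxygen, and it carries two carbon arms. One arm is a vinyl group: C6 with one hydrogen, double-bonded to the methylene end C2. The other is an allyl group: the methylene C1, then C4 with one hydrogen, double-bonded to the methylene end C8. C9 is the one stereocentre of the reactant, and the carbons C2, C6, C9, C1, C4 and C8 run as a chain of six. Does any other reacting atom carry a substituent? None does: the acetate group stands on C9 alone, and hydrogens fill the remaining places.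

Which bonds change? C8-C2 forms between the two methylene ends. C1-C9 breaks, the bond that joins the allyl arm to the carbon with the acetate group. Four bonds change order: C8-C4 drops to a single bond, C6-C2 drops to a single bond, C4-C1 rises to a double bond, and C9-C6 rises to a double bond. At the saddle point C1, C4, C8, C2, C6 and C9 form a ring of six atoms, a boat.

What is new in the product? The acetate oxygen now stands on an alkene carbon: C9 keeps its one hydrogen, and the new double bond to C6 is drawn with the oxygen and C2 trans across it. C2 and C8 are now neighbouring methylene groups, and C1 is the methylene end of a terminal alkene. The product has no stereocentre.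

On geometries from B3LYP-D3(BJ)/def2-SVP throughout: electronic energies in the gas phase, with barriers from the reactant at its lowest located minimum.

At B3LYP-D3(BJ)/def2-SVP this step's barrier is 39.5 kcal/mol, at ωB97M-V/def2-TZVP 47.8 kcal/mol: a move by +8.3 kcal/mol.

Of its class 506 steps are computed alike: for them that move has a median of +7.2 kcal/mol, and eight of ten lie between +5.5 kcal/mol and +9.3 kcal/mol: this step lies inside that span.

For a next step of this class computed alike: add the class's median to the barrier at B3LYP-D3(BJ)/def2-SVP and allow for 2.1 kcal/mol: so near the sum came to the barrier at ωB97M-V/def2-TZVP in eight of ten or more of these steps.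

Tried on this step: 46.7 kcal/mol expected, 47.8 kcal/mol found at ωB97M-V/def2-TZVP: off by 1.1 kcal/mol, inside the allowance.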